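In `N#CC[N:5]=[N+:4]=[N-:1].C[C:8]#[CH:7]>>C[c:8]1[n:1][n:4][n:5](CC#N)[cH:7]1`, a methylene group bearing a cyano group sits on N5 of the azide, while the alkyne carries a methyl group on C8 and a hydrogen on C7. As drawn, from left to right, this step is a 1,3-dipolar cycloaddition of an azide to an alkyne. The azide `N#CC[N:5]=[N+:4]=[N-:1]` is a chain of three nitrogens: N5 is the substituted end, N4 the central atom with a formal positive charge, and N1 the open end with a formal negative charge. Two bonds form: N5-C7 joins the substituted nitrogen to the hydrogen-bearing alkyne carbon, and N1-C8 joins the open nitrogen to the methyl-bearing carbon. The product `C[c:8]1[cH:7][n:5](CC#N)[n:4][n:1]1` is a five-membered ring with no formal charges, its atoms in the order C8, N1, N4, N5, C7. C7-C8, a triple bond in the alkyne, and N4-N1, a double bond in the azide, are both ring bonds there. Barriers are heights above the separated molecules; every structure stays as optimised in the gas phase; a solvent model changes the energy alone; one level serves throughout, B3LYP-D3(BJ)/def2-SVP, and the energies are electronic. The barrier of this step is 14.1 kcal/mol in the gas phase, 16.3 kcal/mol in a conductor-like polarizable continuum model of acetonitrile, and the shift is +2.2 kcal/mol. Looking at all 486 counted steps of this class, the median shift of the barrier is +2.0 kcal/mol; eight of ten lie between +1.0 kcal/mol and +3.1 kcal/mol; this step, itself counted, lies within that span. For a further step that belongs to this class, the barrier in the gas phase plus 2.0 kcal/mol serves as the estimate of the one in the conductor-like model of acetonitrile, plus or minus 1.1 kcal/mol (so far does the span reach from its median); the margin is on the shift alone, not on how true the continuum model is; with 1.1 kcal/mol of margin on 2.0 kcal/mol, eight cases of ten share the sign of the shift, while its size runs from +1.0 kcal/mol to +3.1 kcal/mol. On the present step 14.1 kcal/mol plus 2.0 kcal/mol comes out at 16.1 kcal/mol; in the conductor-like model of acetonitrile the calculation finds 16.3 kcal/mol; the gap, 0.2 kcal/mol, lies inside the margin; without the 2.0 kcal/mol of the rule the gap is 2.2 kcal/mol.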